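`CN(C)/[CH:6]=[CH:4]/COC/[CH:7]=[CH:2]/[CH:3]=[CH2:8]`

Which bonds have to be made and broken among C2, C3, C4, C6, C7 and C8 in `CN(C)/[CH:6]=[CH:4]/COC/[CH:7]=[CH:2]/[CH:3]=[CH2:8]>>CN(C)[C@H:6]1[CH2:8][CH:3]=[CH:2][C@@H:7]2COC[C@@H:4]21`? The step drawn here, read from left to right, is an intramolecular Diels-Alder reaction.

Two bonds have to be made, C8-C6 and C7-C4, and neither exists in the reactant. No bond breaks outright. Four bonds change their order instead. C6-C4 drops to a single bond. C8-C3 drops to a single bond, and so does C2-C7. C3-C2 rises to a double bond.

How are these atoms arranged in the reactant? It is one open chain. At one end stands the methylene carbon C8, double-bonded to C3. C3 is joined to C2, and C2 is double-bonded to C7, which gives a conjugated run of four carbons. The remaining double bond, C6-C4, stands apart from that run. A tether of three atoms links C7 to C4: a methylene, an ether oxygen and a second methylene.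

What sits at the reacting atoms? C8 bears two hydrogens. C7 bears one hydrogen and one end of the tether, and C4 bears one hydrogen and the other end. C6 bears one hydrogen and a dimethylamino group, attached through its nitrogen.

What is new in the product? Two rings share the C7-C4 bond. One is a six-membered carbocycle whose only double bond is C3-C2. The other is a five-membered ring that holds the ether oxygen. C8 is now a ring methylene, and C6 carries its dimethylamino group on a ring carbon. C4, C6 and C7 are drawn as stereocentres.

The geometries come from B3LYP-D3(BJ)/def2-SVP; the barriers, electronic energies in the gas phase, count from the reactant at its lowest located minimum. +4.9 kcal/mol: by so much this step's barrier moves from B3LYP-D3(BJ)/def2-SVP, 27.4 kcal/mol, to ωB97M-V/def2-TZVP, 32.3 kcal/mol. That move has a median of +5.0 kcal/mol in its class (329 steps computed alike) and runs from +4.1 kcal/mol to +6.1 kcal/mol in eight of ten: this step lies inside that span. In eight of ten or more of these steps the class's median, added to the barrier at B3LYP-D3(BJ)/def2-SVP, gave the barrier at ωB97M-V/def2-TZVP to within 1.1 kcal/mol: on a next step of the class computed alike allow for that much. For this step the sum is 32.4 kcal/mol and the barrier at ωB97M-V/def2-TZVP 32.3 kcal/mol: 0.1 kcal/mol apart, within the allowance.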